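`CC(C)[S:1][O:9][CH2:6][C:3]#[C:8]C1OCCO1`

Start with what hangs on the reacting atoms: an isopropyl group on S1, and a dioxolane ring on C8, attached through its acetal carbon, the one between the two ring oxygens. C6 is a methylene with two hydrogens. The step as drawn is `CC(C)[S:1][O:9][CH2:6][C:3]#[C:8]C1OCCO1>>CC(C)[S@:1](=[O:9])[C:8](C1OCCO1)=[C:3]=[CH2:6]`. As drawn, from left to right, this step is a [2,3]-sigmatropic rearrangement of a propargylic sulfenate to an allenyl sulfoxide. On the left stands one molecule with the open-chain sequence S1, O9, C6, C3, C8: divalent sulfur singly bonded to O9, and a triple bond C8-C3 at the end of the chain. The dioxolane is a five-membered ring holding two oxygens and two methylene carbons besides the acetal carbon. On the right stands one molecule again, an isomer of the first: S1 carries O9 as a terminal oxygen, the isopropyl group and C8, and it is a stereocentre as drawn. C8, C3 and C6 make up the allene unit, with C6 as its terminal methylene and C8 bearing both the sulfoxide sulfur and the dioxolane ring. New on the product side is C8-S1, and C6-O9 is gone. C3-C6 rises to a double bond. O9-S1 rises to a double bond. C8-C3 drops to a double bond. Electronic energies in the gas phase are used throughout; each reaction energy is taken between the reactant and the product, each at its lowest located minimum; the geometries come from B3LYP-D3(BJ)/def2-SVP and stay the same at both levels. The reaction energy of this step is -2.4 kcal/mol at M06-2X/def2-TZVP, -5.2 kcal/mol at ωB97M-V/def2-TZVP: a shift of -2.8 kcal/mol. Within the class, over 138 counted steps, the same change of level shifts the reaction energy by -2.6 kcal/mol in the median, by -3.4 kcal/mol to -1.9 kcal/mol in eight of ten; not among those counted, this step lies inside that span. On a further step of the class, take 2.6 kcal/mol off the value at M06-2X/def2-TZVP, and the result estimates that step's reaction energy at ωB97M-V/def2-TZVP, usually to within 0.8 kcal/mol, as far as that span reaches from the median; the margin is on the shift between the two levels alone, not on how accurate either level is. For this step the rule yields -2.4 kcal/mol less 2.6 kcal/mol, that is -5.0 kcal/mol, against -5.2 kcal/mol at ωB97M-V/def2-TZVP, a gap of 0.2 kcal/mol, inside the margin; taken over unchanged, the value at M06-2X/def2-TZVP would lie 2.8 kcal/mol from the one at ωB97M-V/def2-TZVP.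

How often such an estimate holds was counted on some computed cases of the class; for further cases it may hold less often.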